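Here is the step, and I take it forward from the drawing: `N(n1cccc1[CH:2]=[O:11])c1ccncc1.[OH:4][C:8]([C@@H]1CCC[N:6]1[C:10]1CCCC[CH:7]=1)=O>>n1ccc(cc1)Nn1c(ccc1)[C@H:2]([OH:11])[C@@H:7]1CCCC/[C:10]1=[N+:6]1\[C@@H](CCC1)[C:8]([O-:4])=O`. The forecaster's first thought on seeing it: C7 should attack C2, and H4 should move from O4 to O11. The change drawn is an addition of a proline enamine to an aldehyde.

I read the structures next. In the cyclohexanone proline enamine, C7 is double-bonded to C10, and C10 carries N6. H4 sits on O4 in the acid group, and O4 is bonded to C8. In the substrate, C2 is double-bonded to O11. Between the two sides, C2-C7 forms, O11-H4 forms and H4-O4 breaks. N6-C10 turns into a double bond. C10-C7 falls to a single bond, and so does O11-C2.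

Now the forecaster's reasoning, step by step. The forecaster reasoned that N6 would push electron density through C10 into C7. The forecaster argued that nothing would stabilise the separating charge in the gas phase. Only the internal proton transfer and the attraction within the ring of reacting atoms should compensate for it. The forecaster judged the aldehyde a weak electrophile. It reasoned that the pyrrole ring would donate electron density into the carbonyl group. C2 would have to give up part of that conjugation as it pyramidalised. That should make the barrier moderately higher than for a simple aliphatic aldehyde. The pyridylamino group should offer only a small inductive offset. The forecaster assumed that the partners were associated, and that the entropy penalty would be small.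

For the geometry, the forecaster expected a fairly advanced C2-C7 bond at the saddle point. It reasoned that negative charge would build up on O11. The proton should then be close to shared, with H4-O4 clearly stretched.

I turn to the calculation. Structures and energies come from OrbMol v2 (a neural network potential). For all that comes, barriers count from the two partners' complex, as gas-phase free energy (Grimme's treatment of low modes, at 298 K and 1 atm).

The height comes next. The calculation finds a barrier of 13.8 kcal/mol. The blind guess of 15.0 kcal/mol for the barrier proved 1.2 kcal/mol too high. The step also carries a reaction energy of 2.8 kcal/mol between the path's two minima. The start is one located arrangement of the partners, in one conformer, which need not be the lowest.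

Now I look at the saddle point itself. The optimised structure shows C2-C7 of length 1.99 Å at the saddle point. The guess of 1.95 Å for C2-C7 turned out 0.04 Å too short. The product has C2-C7 of length 1.57 Å in the path's last minimum.

I want the bonds around it too. The Wiberg bond orders were computed with GFN2-xTB. Around the enamine carbons I find C2-C7 with a bond order of 0.43 at the transition state, C10-C7 with a bond order of 1.32 and N6-C10 with a bond order of 1.38. On the aldehyde and the acid group I find O11-C2 with a bond order of 1.37 and O4-C8 with a bond order of 1.24. For the proton I note O11-H4 with a bond order of 0.17 and H4-O4 with a bond order of 0.66.

I finish with the proton's distances. The saddle point has an O11-H4 separation of 1.47 Å at the saddle, and the product has O11-H4 at 1.00 Å at the product end. The bond it breaks begins as H4-O4 at 0.98 Å at the path's reactant end, and then I have H4-O4 at 1.04 Å in the transition structure. The guess of 1.20 Å for H4-O4 turned out 0.16 Å too long. The potential approximates ωB97M-V/def2-TZVPD. The energy of the saddle point was lowered by three tenths of a kcal/mol, to match DFT on like steps.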